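Which bonds change at which atoms when this amine borane meets this carbonyl compound, how high is the barrier of the step, and what margin does a further step of the class need? The groups at the reacting atoms can be read off the reaction as drawn: `[BH3-:9][NH3+:3].c1cncc([C:2](C2CC2)=[O:8])c1>>[BH2:9][NH2:3].c1cncc([C@H:2](C2CC2)[OH:8])c1`. As drawn, from left to right, this step is a transfer of two hydrogens from an amine borane to a carbonyl group. In the amine borane `[BH3-:9][NH3+:3]`, B9 and N3 are bonded to each other. B9 bears H9, two further hydrogens and a formal negative charge, while N3 bears H3, two further hydrogens and a formal positive charge. In the carbonyl compound `[O:8]=[C:2](c1cccnc1)C1CC1`, C2 is double-bonded to O8 and also bears a cyclopropyl ring and a pyridine ring, which is attached through the carbon meta to the ring nitrogen. The bonds H3-N3 and B9-H9 break. H9 forms a new bond to C2, H3 forms a new bond to O8, and C2-O8 drops to a single bond. The alcohol `[OH:8][C@H:2](c1cccnc1)C1CC1` has a new hydroxyl group, and C2 is now a stereocentre bearing the former H9. In `[BH2:9][NH2:3]`, B9 and N3 each bear two hydrogens and no formal charge. B3LYP-D3(BJ)/def2-SVP, gas phase, for energies, geometries and harmonic frequencies alike; in this class two molecules meet at the saddle point, and both barriers count from the separated molecules. At absolute zero the vibrations still hold energy, the zero-point energy; its change up to the saddle point corrects the electronic barrier. This step has an electronic barrier of 3.4 kcal/mol; with zero-point energy it stands at 2.1 kcal/mol: a correction of -1.3 kcal/mol. 39 steps of the class are counted: their median correction is -1.1 kcal/mol, and four of five run from -1.5 kcal/mol to -0.5 kcal/mol; this step's correction lies inside that range. The rule to carry over: electronic barrier less 1.1 kcal/mol gives the barrier with zero-point energy, within 0.6 kcal/mol for at least four in five counted steps. Applied here the rule yields 2.3 kcal/mol, the calculation 2.1 kcal/mol; that leaves 0.2 kcal/mol, which is inside the margin.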